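What happens in the step `C[Si](C)(C)OC[C@:5]1([Cl:4])[N:1]=[N:6]1>>C[Si](C)(C)OC[C:5][Cl:4].[N:1]#[N:6]`, and what barrier does the calculation give for it?

The reacting carbon C5 carries two groups outside its ring: the chlorine atom Cl4 and a methylene carbon. That methylene carbon is bonded to an oxygen atom, and this oxygen is bonded to a silicon atom with three methyl groups, which makes the side chain a trimethylsilyl ether. The nitrogen atoms N1 and N6 are bonded to C5 and to each other alone. The step drawn here, read from left to right, is a loss of dinitrogen from a diazirine to a carbene.

The reactant is one molecule, and its ring has three members: C5, N1 and N6. N1-N6 is drawn as a double bond, and C5-N1 and C5-N6 are drawn as single bonds. C5 has four bonds as drawn, to N1, N6, Cl4 and the methylene carbon. Every atom on both sides of the arrow is drawn with zero formal charge.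

Two bonds break, C5-N1 and C5-N6, both at the same carbon, and the ring opens out in the same step. N1-N6 rises to a triple bond, and this pair of atoms departs as the separate molecule dinitrogen. The new feature of the other product is C5, now the carbene centre, which bears two neighbours: Cl4 and the methylene carbon. The oxygen, the silicon and the three methyl groups are drawn alike on both sides of the arrow.

Geometries from B3LYP-D3(BJ)/def2-SVP; on them electronic energies in the gas phase, barriers from the reactant at its lowest located minimum. This step's barrier is 32.9 kcal/mol at B3LYP-D3(BJ)/def2-SVP and 33.4 kcal/mol at ωB97M-V/def2-TZVP: it moves by +0.5 kcal/mol. Of its class 53 steps are computed alike: for them that move has a median of +1.5 kcal/mol, and eight of ten lie between -0.2 kcal/mol and +2.6 kcal/mol: this step lies inside that span. What to allow for on a next step of this class computed alike: 1.7 kcal/mol around the barrier at B3LYP-D3(BJ)/def2-SVP with the class's median added, as in eight of ten or more of these steps. On this step itself 32.9 kcal/mol with the median added gives 34.4 kcal/mol, 1.0 kcal/mol from the 33.4 kcal/mol at ωB97M-V/def2-TZVP: within that allowance; without the median added the miss is 0.5 kcal/mol; this step is one of the 53 steps counted.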